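Which barrier comes out lower when this ring gives up sulfur dioxide, the one to the E-alkene or the one to the Z-alkene?

Let us begin with the drawing, before any energy comes in. The reactant is `CCO[C:9]1=[CH:4][C@@H:5](c2ccccc2)[S:3](=O)(=O)[CH2:6]1`, a five-membered ring that holds one sulfur atom. That sulfur, S3, carries two oxygens and sits between two carbons. On one side is C5, which bears the phenyl group and a hydrogen. On the other side is C6, a plain methylene. C6 is joined to C9, which bears the ethoxy group. C9 is doubly bonded to C4, and C4 is bonded to C5.

Now ask which bonds must change. Two bonds break, C5-S3 and C6-S3, and sulfur dioxide leaves as `O=S=O`. The four ring carbons stay linked in a chain: C5-C4 rises to a double bond, C9-C6 rises to a double bond, and C4-C9 drops to a single bond. Both paths make these very changes. They differ in the geometry of the C5-C4 double bond. The E-alkene path is `CCO[C:9]1=[CH:4][C@@H:5](c2ccccc2)[S:3](=O)(=O)[CH2:6]1>>CCO[C:9](/[CH:4]=[CH:5]/c1ccccc1)=[CH2:6].O=[S:3]=O`. The Z-alkene path is `CCO[C:9]1=[CH:4][C@@H:5](c2ccccc2)[S:3](=O)(=O)[CH2:6]1>>CCO[C:9](/[CH:4]=[CH:5]\c1ccccc1)=[CH2:6].O=[S:3]=O`.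

What could one say from the structures alone? The forecaster reasoned that the phenyl group on C5 would swing outward on the way to the E-alkene and inward on the way to the Z-alkene. An inward phenyl should press against the hydrogens on C6 and, the forecaster mistakenly thought, toward the ethoxy group on C9, which in fact points away on the outside of the opening ring; an outward phenyl should meet nothing. The forecaster expected that the E-alkene path would have the lower barrier. It guessed a figure for the gap as well.

Energies are given in electronic energy at ωB97M-V/def2-TZVP//B3LYP-D3(BJ)/def2-SVP in the gas phase, unless something else is named, and a barrier is counted from the reactant at its lowest located minimum. The blind forecast that the E-alkene path would have the lower barrier holds: the barrier in electronic energy above the reactant at its lowest located minimum at ωB97M-V/def2-TZVP//B3LYP-D3(BJ)/def2-SVP in the gas phase on the Z-alkene path, 34.9 kcal/mol, is higher than that on the E-alkene path, 29.5 kcal/mol. Turning to the size of that difference, the blind forecast of 3.5 kcal/mol for the gap by which the E-alkene path would lie below the other, both barriers taken in electronic energy above the reactant at its lowest located minimum at ωB97M-V/def2-TZVP//B3LYP-D3(BJ)/def2-SVP in the gas phase, came out 1.9 kcal/mol too small, which counts as a hit. The barrier in electronic energy above the reactant at its lowest located minimum at ωB97M-V/def2-TZVP//B3LYP-D3(BJ)/def2-SVP in the gas phase of the Z-alkene path lies 5.4 kcal/mol above that of the E-alkene path, and the E-alkene path is favoured over the Z-alkene path, of the paths computed.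

Those are heights; next comes what the two saddle points look like. Take them in turn, and keep your eye on the two bonds to sulfur. Two kinds of number help here: lengths, and how far each bond has come. Bond orders are Wiberg bond orders in the IAO basis, at B3LYP-D3(BJ)/def2-SVP.

On the E-alkene path the structure has lengths of 2.41 Å for C5-S3 and 2.01 Å for C6-S3 at the E-alkene transition state. In bond order, C5-S3 has covered 58% of the way to its product bond order, and C6-S3 has covered 28% of the way to its product bond order. At the E-alkene transition state, C6-S3 is less advanced than C5-S3.

Now give the Z-alkene path the same look. Its saddle point shows lengths of 2.51 Å for C5-S3 and 2.05 Å for C6-S3 at the Z-alkene transition state. C5-S3 has covered 65% of the way to its product bond order, and C6-S3 has covered 32% of the way to its product bond order. At the Z-alkene transition state, C6-S3 is less advanced than C5-S3. Along the path as a whole, the transition state is central in both paths.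

Hold the two saddle points next to each other, one bond at a time. For the bond to the methylene carbon, C6-S3 at the E-alkene transition state, 2.01 Å, is shorter than that bond at the Z-alkene transition state, 2.05 Å. The bond orders speak next: the share of its change in bond order that C5-S3 has made at the E-alkene transition state, 58%, is smaller than that at the Z-alkene transition state, 65%, while the share of its change in bond order that C6-S3 has made at the E-alkene transition state, 28%, and that at the Z-alkene transition state, 32%, are about the same.

The products come next, the alkene and sulfur dioxide apart from each other. In the calculation, the reaction energy in electronic energy between the separate, relaxed molecules of the two sides at ωB97M-V/def2-TZVP//B3LYP-D3(BJ)/def2-SVP in the gas phase on the Z-alkene path, 19.0 kcal/mol, is higher than that on the E-alkene path, 14.3 kcal/mol. Another pair of barriers is worth setting down: the barrier in electronic energy above the reactant at its lowest located minimum at B3LYP-D3(BJ)/def2-SVP in the gas phase on the E-alkene path, 15.3 kcal/mol, is lower than that on the Z-alkene path, 18.3 kcal/mol.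

Does the C5-S3 distance at the transition state go along with the barrier here?

In this pair the lower barrier in electronic energy above the reactant at its lowest located minimum at ωB97M-V/def2-TZVP//B3LYP-D3(BJ)/def2-SVP in the gas phase goes with the shorter C5-S3 distance at the transition state.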